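Look at the drawing with me and start from the groups next to the reacting atoms: `C/[N:5]=[CH:2]/[CH:8]=[C:1](/C#N)[CH3:7]>>C[NH:5]/[CH:2]=[CH:8]\[C:1](C#N)=[CH2:7]`. The step drawn here, read from left to right, is a [1,5] sigmatropic shift of hydrogen from a methyl group, cis to the imine carbon and facing the lone pair of nitrogen, to the nitrogen of a 1-azadiene, giving a dienamine. What sits where? N5 carries a methyl group of its own, and C2 and C8 each bear one hydrogen. C1 carries the cyano group and is joined to C7, the methyl carbon that holds H7. What do you have on each side? On the left stands the azadiene, with its double bonds at C2-N5 and C1-C8. On the right stands the dienamine, where N5 bears the former H7 and its methyl group, and C7 is a methylene end. Which bonds change? H7 passes from C7 to N5: H7-C7 breaks and H7-N5 forms. C2-N5 and C1-C8 each drop to a single bond, while C8-C2 and C7-C1 each rise to a double bond. One set of geometries, optimised at B3LYP-D3(BJ)/def2-SVP, serves both levels; by reaction energy is meant the difference between the reactant and the product, each at its lowest located minimum; electronic energies in the gas phase are used throughout. This step's reaction energy reads 1.1 kcal/mol at M06-2X/def2-TZVP and 2.4 kcal/mol at ωB97M-V/def2-TZVP; the shift is +1.3 kcal/mol. For this class (193 counted steps), the median shift is +1.1 kcal/mol and eight of ten fall between +0.6 kcal/mol and +1.5 kcal/mol; this step, one of those counted, lies inside that span. With a further step of this class in hand, add 1.1 kcal/mol to the value at M06-2X/def2-TZVP, and the result estimates that step's reaction energy at ωB97M-V/def2-TZVP, allowing 0.5 kcal/mol (how far that span reaches from its median); the margin is on the shift between the two levels alone, not on how accurate either level is. For this step the rule yields 1.1 kcal/mol plus 1.1 kcal/mol, that is 2.2 kcal/mol; the value computed at ωB97M-V/def2-TZVP is 2.4 kcal/mol, a gap of 0.2 kcal/mol, inside the margin; taken over unchanged, the value at M06-2X/def2-TZVP would lie 1.3 kcal/mol from the one at ωB97M-V/def2-TZVP.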